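Start with what is drawn. The first partner is `C1CC1[N+:4](=[CH2:2])[O-:7]`. Its nitrogen N4 carries a positive formal charge and three neighbours: a cyclopropyl ring, the negatively charged oxygen O7, and the unsubstituted methylene carbon C2, to which it is double bonded. The second partner is `C/[CH:3]=[CH:6]/C=O`, an alkene with an aldehyde group on C6 and a methyl group on C3, the two groups on opposite sides of the double bond.

The product is `C[C@H:3]1[O:7][N:4](C2CC2)[CH2:2][C@@H:6]1C=O`. Reading its ring atom by atom gives C3, O7, N4, C2 and C6, a saturated ring of five atoms with oxygen next to nitrogen. Two new bonds close it. C2-C6 forms, which joins the methylene carbon to the alkene carbon bearing the aldehyde. O7-C3 forms, which joins the oxygen to the alkene carbon bearing the methyl group. In the drawing, C2-N4 drops to a single bond, and C6-C3 drops to a single bond as well. The cyclopropyl ring, the methyl group and the aldehyde pass through untouched. The methyl and aldehyde groups end up on neighbouring ring carbons, both of which are now stereocentres. The computed transition state has the reacting atoms in a ring of five, in the exo arrangement, with the enal s-trans.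

That leaves questions which the drawings cannot settle. How high is the climb? Where on the path does the top lie? Do the bond changes come in one go, or is there a pause between them? How long are the two new bonds at different points on the way?

Two conventions are needed before any figure: bond orders are Wiberg bond orders in the IAO basis, and barriers are counted from the complex of the two partners; unless something else is named they are given in electronic energy, in the gas phase, at B3LYP-D3(BJ)/def2-SVP.

Look first at the two gaps that have to close, near the reactant end of the path. According to the calculation, 3% into the stretch of the path in which the bonds change, the electronic energy at B3LYP-D3(BJ)/def2-SVP in the gas phase stands at 4.7 kcal/mol above the complex of the two partners; C2-C6 is 2.87 Å long (bond order 0.04), O7-C3 is 2.49 Å long (0.08).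

The next thing to ask about is the top itself. On its location, the transition state lies at 54% of the stretch of the path in which the bonds change, and judged by how far the bond changes have come, the transition state is central. At that place the same two distances are worth reading again: 54% into the stretch of the path in which the bonds change, the electronic energy at B3LYP-D3(BJ)/def2-SVP in the gas phase stands at 14.4 kcal/mol above the complex of the two partners; C2-C6 is 2.24 Å long (bond order 0.35), O7-C3 is 1.96 Å long (0.43).

Now the height. The path's own top corresponds to a barrier of 14.4 kcal/mol in electronic energy above the complex of the two partners at B3LYP-D3(BJ)/def2-SVP in the gas phase. A single-point energy on the same geometries gives a barrier of 16.6 kcal/mol in electronic energy above the complex of the two partners at ωB97M-V/def2-TZVP//B3LYP-D3(BJ)/def2-SVP in the gas phase.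

What about the pacing of the bond changes? The computed profile settles the question of a pause: along the path the bonds change in one stage. For each new bond there is also a marker of its own progress. For the carbon-carbon bond, C2-C6 reaches half of its change at 63% of the stretch of the path in which the bonds change. For the bond from oxygen, O7-C3 reaches half of its change at 57% of that stretch.

Finally, look at the product side of the top, where the five-membered ring is taking its shape and the two contacts can be read once again: 76% into the stretch of the path in which the bonds change, the electronic energy at B3LYP-D3(BJ)/def2-SVP in the gas phase stands at 7.5 kcal/mol above the complex of the two partners; C2-C6 is 1.97 Å long (bond order 0.65), O7-C3 is 1.72 Å long (0.70).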